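`O=[C:9]1[O:1][C@@H:2]2[CH:10]=[CH:11][C@@:8]1(F)[CH:5]=[C:6]2C1CC1`

Two bonds have to break, C8-C9 and C2-O1, and no pair of separate atoms has to be joined, in the reaction `O=[C:9]1[O:1][C@@H:2]2[CH:10]=[CH:11][C@@:8]1(F)[CH:5]=[C:6]2C1CC1>>O=[C:9]=[O:1].F[c:8]1[cH:11][cH:10][cH:2][c:6](C2CC2)[cH:5]1`. The step drawn here, read from left to right, is a retro-Diels-Alder loss of carbon dioxide from the bicyclic adduct of a 2-pyrone and an alkyne. The reactant is a bicyclic lactone with two bridgehead carbons, C2 and C8, linked by three bridges of two atoms each. One bridge is O1-C9, with O1 bonded to C2 and C9 bonded to C8; C9 also bears the carbonyl oxygen. The second bridge consists of C10 and C11, joined by a drawn double bond, with C10 bonded to C2 and C11 bonded to C8. The third consists of C6 and C5, also joined by a drawn double bond, with C6 bonded to C2 and C5 bonded to C8. Any two bridges close a six-membered ring with the bridgeheads, and the drawing therefore contains three such rings. The ring without oxygen runs through C2, C10, C11, C8, C5 and C6.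

C8 bears fluorine and no hydrogen; its other neighbours are C9, C11 and C5. C2 bears one hydrogen; its other neighbours are O1, C10 and C6. Next to C2, C6 bears a cyclopropyl group. C5, C10 and C11 each bear one hydrogen. Fluorine therefore stands directly on the carbon end of C8-C9, and the cyclopropyl group stands on a neighbour of the carbon end of C2-O1.

Breaking C8-C9 and C2-O1 releases the bridge O1-C9, with its carbonyl oxygen, as carbon dioxide, `O=[C:9]=[O:1]`, and O1-C9 rises to a double bond. The six remaining carbons form the benzene ring of `F[c:8]1[cH:11][cH:10][cH:2][c:6](C2CC2)[cH:5]1`, a fluorobenzene that carries the cyclopropyl group. C8-C11, C8-C5, C10-C2 and C2-C6, drawn single in the reactant, gain double-bond character, and the drawn double bonds C11-C10 and C5-C6 become bonds of that ring. Fluorine stays on C8, hydrogen on C2 and the cyclopropyl group on C6, and C5 lies between the carbons that bear fluorine and the cyclopropyl group.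

A bond's progress is the share made of its change in Wiberg bond order from end to end of the path; the energies, electronic, in the gas phase, at B3LYP-D3(BJ)/def2-SVP, count from the minimum at the reactant end of the path. 14.3 kcal/mol up to the saddle point, -55.9 kcal/mol from end to end of the path. The saddle point has C8-C9 at 1.77 Å (bond order 0.60) and C2-O1 at 1.90 Å (bond order 0.47). At the saddle point the two breaking bonds have come 39% of their way on the mean; its class, 372 steps computed alike, has a median of 39%, with eight of ten from 36% to 41%: this step lies inside that span. Cut in two at their median reaction energy, -53.4 kcal/mol, these steps stand so: the more downhill half has its saddle points at a median of 39%, the other half at 39%: within a point of each other: in this class the two halves do not part; this step is of the more downhill half. Beside two other classes computed alike, from the most downhill on, each with its median reaction energy and the median of how far the bonds have come at its saddle points: this step's own class, 372 steps: -53.4 kcal/mol, 39%; 206 steps of the kind a propargyl Claisen-type [3,3]-sigmatropic rearrangement to an allene: -23.6 kcal/mol, 39%; 181 steps of the kind a 1,3-silyl shift of an allylsilane: +4.2 kcal/mol, 51%. Over the steps of this step's class the bond in C8-C9's place is the further along at the saddle point in 0 of every 100, the one in C2-O1's place in 83; in 17 the two are level or no call can be made; in this step C2-O1 is the further along. On a next step of this step's class allow for 3 points to either side of the class's median: eight of ten or more of its steps lie within that.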